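`C/[N:9]=[C:3](\C)[O:8][c:7]1ccccc1`

The bonds to make and break, C7-N9 and C7-O8, both stand in this drawing: `C/[N:9]=[C:3](\C)[O:8][c:7]1ccccc1>>C[N:9]([C:3](C)=[O:8])[c:7]1ccccc1`. The step drawn here, read from left to right, is a Chapman rearrangement. What do you have on the left? An imidate, with a phenyl ring held on O8 through the ring carbon C7 and a double bond between C3 and N9. And on the right? A tertiary amide, with that phenyl ring held on N9 through the same ring carbon C7 and the double bond between C3 and O8. What is new on the product side? The C7-N9 bond, which joins the ring carbon to the nitrogen. What is gone? The C7-O8 bond, which joined that carbon to the oxygen. Now look at the two bonds at C3: O8-C3 rises to a double bond, and C3-N9 drops to a single bond. How far apart are the two ends of the change? Read along the reactant and you pass C7, O8, C3 and N9 in a row, three bonds from the ring carbon to the nitrogen. What sits at the reacting atoms? You find a methyl group on N9 and a methyl group on C3, and neither N9 nor C7 bears a hydrogen. Neither side carries a formal charge. Geometries, harmonic frequencies and energies are all computed at B3LYP-D3(BJ)/def2-SVP in the gas phase; the class is one in which one molecule becomes another; for both reaction energies the reactant side's energy is taken off the product side's: a difference between the reactant and the product, each at its lowest located minimum. The electronic reaction energy of this step, -21.3 kcal/mol, becomes -20.7 kcal/mol with zero-point energy: the correction amounts to +0.6 kcal/mol. Zero-point energy is what vibrations hold even at absolute zero; the number of molecules stays the same, so no free motion is traded for vibration: the correction comes from vibrations that have grown stiffer or softer. Whatever the class, over 14,077 computed steps in which one molecule becomes another, the largest with 26 non-hydrogen atoms, the corrections have their median at 0.0 kcal/mol; -0.9 kcal/mol to +1.8 kcal/mol holds four in five; where no class is known, nothing is added to the electronic reaction energy; keep a margin of 1.8 kcal/mol. Among 151 counted steps of this class the median correction is +0.6 kcal/mol; +0.3 kcal/mol to +0.8 kcal/mol holds four in five; the step told here stands inside that range. The reaction energy with zero-point energy of a further step of this class is estimated by its electronic reaction energy plus 0.6 kcal/mol, the margin being 0.3 kcal/mol, that range's farthest reach from its median; the margins told here describe the correction's spread, not the reaction energy's accuracy. Worked on this step, the rule by the count of molecules keeps -21.3 kcal/mol; computed: -20.7 kcal/mol; 0.6 kcal/mol apart, inside the count's margin of 1.8 kcal/mol. The class's rule on this step: -21.3 kcal/mol plus 0.6 kcal/mol gives -20.7 kcal/mol, which is the computed value to the tenth; of the two the class's rule lands nearer.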